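`[CH-:7]=[NH2+:2].CNC(C)[CH2:1]C`

Notes on this step, starting with the groups at the reacting atoms as drawn. C7 carries one hydrogen and a formal negative charge and is double-bonded to N2, which carries two hydrogens and a formal positive charge. C1 is a methylene carbon, bonded to a methyl group and to a carbon that bears a methyl group and a methylamino group. The reaction as drawn: `[CH-:7]=[NH2+:2].CNC(C)[CH2:1]C>>CNC(C)[CH:1](C)[CH2:7][NH2:2]`. What is called its class here: steps of two public data sets, computed anew, whose bonds form, break and change in order between the same elements and in the same pattern as this one's.

One reactant, `[CH-:7]=[NH2+:2]`, has two heavy atoms, C7 and N2, and its two formal charges cancel, leaving a neutral molecule. The other reactant, `C[CH2:1]C(C)NC`, is a secondary amine: its nitrogen bears a methyl group and a sec-butyl group, and C1 is the methylene carbon of that sec-butyl group. C1 holds two hydrogens, and H1 is one of them. The amine nitrogen is not among the named atoms, and its bonds stay as drawn. Two bonds form and one breaks, all in the same step: C1-H1 breaks, C7-H1 forms and C1-C7 forms. C7 ends up between C1 and H1, the two atoms that were bonded in the reactant. C7-N2 drops to a single bond, and both formal charges are gone. At the saddle point three of the four named atoms form a ring, and a bond that changes lies outside it. The product is `CNC(C)[CH:1](C)[CH2:7][NH2:2]`, and what is new in it is an aminomethyl group on C1: C1 now bears C7 and one hydrogen, and C7 now bears the former H1, a second hydrogen and N2.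

On geometries from B3LYP-D3(BJ)/def2-SVP throughout: electronic energies in the gas phase, with barriers from the separated molecules. Between B3LYP/def2-SVP and B3LYP-D3(BJ)/def2-SVP this step's barrier moves by -5.7 kcal/mol: from 20.8 kcal/mol to 15.1 kcal/mol. Over 48 steps of the class, computed alike, that change has a median of -4.5 kcal/mol; its middle eight tenths run from -6.2 kcal/mol to -3.6 kcal/mol: this step lies inside that span. The barrier at B3LYP/def2-SVP with the class's median added came within 1.7 kcal/mol of the barrier at B3LYP-D3(BJ)/def2-SVP in eight of ten or more of these steps: allow for as much on a next step of the class. For this step the sum is 16.3 kcal/mol and the barrier at B3LYP-D3(BJ)/def2-SVP 15.1 kcal/mol: 1.2 kcal/mol apart, within the allowance; with nothing added the two barriers lie 5.7 kcal/mol apart; this step is itself among the 48 steps counted.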